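`CC(C)C(C)(C)[C:7]#[CH:5].C[B:6](Cl)[Cl:4]`

On the alkyne `CC(C)C(C)(C)[C:7]#[CH:5]`, C5 is the terminal carbon and carries a hydrogen, whereas C7 is bonded to a quaternary carbon bearing two methyl groups and an isopropyl group. The boron atom B6 of `C[B:6](Cl)[Cl:4]` carries a methyl group and two chlorine atoms, Cl4 among them. Written out, the step is `CC(C)C(C)(C)[C:7]#[CH:5].C[B:6](Cl)[Cl:4]>>CC(C)C(C)(C)/[C:7](=[CH:5]/[Cl:4])[B:6](C)Cl`. As drawn, from left to right, this step is a haloboration of an alkyne, boron and the halogen adding to one side over four centres. In the product, boron stands on C7 and chlorine on C5: the bonds C7-B6 and C5-Cl4 form, B6-Cl4 breaks, and C7-C5, drawn triple in the alkyne, is drawn double. B6 keeps its methyl group and its other chlorine atom.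

The saddle point and the minima on both sides were optimised at B3LYP-D3(BJ)/def2-SVP, and three other levels are single points on those geometries. How high does the saddle point lie above the separated molecules? What reaction energy belongs to it? And how far do these numbers differ from level to level while the structures stay as they are? Unless something else is named, barriers are counted from the separated molecules and given in electronic energy, in the gas phase, at B3LYP-D3(BJ)/def2-SVP. For the step as drawn, the calculation gives a 15.2 kcal/mol barrier at B3LYP-D3(BJ)/def2-SVP in the gas phase, in electronic energy, above the separated molecules. The two sides of the reaction are separated by a reaction energy of -14.5 kcal/mol at B3LYP-D3(BJ)/def2-SVP in the gas phase, in electronic energy, between the separate, relaxed molecules of the two sides.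

The first single point keeps the basis set of the geometries and changes the functional. Here the saddle point stands at a 17.2 kcal/mol barrier at ωB97X-D/def2-SVP//B3LYP-D3(BJ)/def2-SVP in the gas phase, in electronic energy, above the separated molecules. The two sides are separated by a reaction energy of -15.1 kcal/mol at ωB97X-D/def2-SVP//B3LYP-D3(BJ)/def2-SVP in the gas phase, in electronic energy, between the separate, relaxed molecules of the two sides. In electronic energy in the gas phase, the change from B3LYP-D3(BJ)/def2-SVP to ωB97X-D/def2-SVP//B3LYP-D3(BJ)/def2-SVP raises the barrier, counted from the separated molecules, by 2.0 kcal/mol.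

The remaining two levels share another basis set, and each has its own functional. What do they give on the same structures? One of them places the saddle point at a 15.8 kcal/mol barrier at PBE0-D3(BJ)/def2-TZVP//B3LYP-D3(BJ)/def2-SVP in the gas phase, in electronic energy, above the separated molecules. Its value for the whole step is a reaction energy of -14.9 kcal/mol at PBE0-D3(BJ)/def2-TZVP//B3LYP-D3(BJ)/def2-SVP in the gas phase, in electronic energy, between the separate, relaxed molecules of the two sides. In electronic energy in the gas phase, the change from B3LYP-D3(BJ)/def2-SVP to PBE0-D3(BJ)/def2-TZVP//B3LYP-D3(BJ)/def2-SVP moves the barrier, counted from the separated molecules, by 0.6 kcal/mol: the two values count as about the same. The last level yields a 21.3 kcal/mol barrier at M06-2X/def2-TZVP//B3LYP-D3(BJ)/def2-SVP in the gas phase, in electronic energy, above the separated molecules. For the whole step it yields a reaction energy of -9.8 kcal/mol at M06-2X/def2-TZVP//B3LYP-D3(BJ)/def2-SVP in the gas phase, in electronic energy, between the separate, relaxed molecules of the two sides. In electronic energy in the gas phase, the change from B3LYP-D3(BJ)/def2-SVP to M06-2X/def2-TZVP//B3LYP-D3(BJ)/def2-SVP raises the barrier, counted from the separated molecules, by 6.1 kcal/mol.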